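Start with the bonds that this step has to make and break, and read them off the drawing: `N#CC[CH:8]=[CH2:1].Fc1c(F)c(F)c([C:10](=[O:5])[O:9][OH:7])c(F)c1F>>N#CC[C@@H:8]1[CH2:1][O:7]1.Fc1c(F)c(F)c([C:10]([OH:5])=[O:9])c(F)c1F`. Three bonds form, C1-O7, C8-O7 and H7-O5, and two break, O7-H7 and O7-O9. What does that do to the two molecules? O7 leaves the peroxy group of the acid and ends up bonded to C1 and C8, the two carbons of the double bond. H7 passes from O7 to O5. C1-C8 drops to a single bond. Around C10, O9-C10 rises to a double bond and C10-O5 drops to a single bond. On the right you see a three-membered ring with one oxygen in it, beside a carboxylic acid group on the ring with five fluorines.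

As drawn, from left to right, this step is an epoxidation of an alkene by a peracid (the Prilezhaev reaction).

The saddle point of this step and the minima on both sides were optimised at B3LYP-D3(BJ)/def2-SVP, and each other level you meet here is a single point on those geometries. Two questions are open. How high is the barrier at each level? And how far does each level stand from the geometry's own? Before any energy, note the setting, unless another is named: electronic energy, B3LYP-D3(BJ)/def2-SVP, the gas phase, with a barrier measured from the separated molecules.

So, the barriers. What does the geometry's own level give you? The calculation has a barrier of 13.4 kcal/mol above the separated molecules, in electronic energy at B3LYP-D3(BJ)/def2-SVP in the gas phase. Now hold that functional and take another basis set. That single point carries a barrier of 11.4 kcal/mol above the separated molecules, in electronic energy at B3LYP-D3(BJ)/6-31G(d)//B3LYP-D3(BJ)/def2-SVP in the gas phase. Next, take another functional on the basis set of the geometry. Here you find a barrier of 23.0 kcal/mol above the separated molecules, in electronic energy at ωB97X-D/def2-SVP//B3LYP-D3(BJ)/def2-SVP in the gas phase. Keep this functional and take the triple-zeta basis set. The calculation now shows a barrier of 24.1 kcal/mol above the separated molecules, in electronic energy at ωB97X-D/def2-TZVP//B3LYP-D3(BJ)/def2-SVP in the gas phase. One functional remains, on that same basis set. It brings a barrier of 24.3 kcal/mol above the separated molecules, in electronic energy at ωB97M-V/def2-TZVP//B3LYP-D3(BJ)/def2-SVP in the gas phase.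

And the two sides of the reaction? Take the levels in the same order. The geometry's own level has a reaction energy that comes to -49.1 kcal/mol between the separate, relaxed molecules of the two sides, in electronic energy at B3LYP-D3(BJ)/def2-SVP in the gas phase. The next single point carries a reaction energy that comes to -47.5 kcal/mol between the separate, relaxed molecules of the two sides, in electronic energy at B3LYP-D3(BJ)/6-31G(d)//B3LYP-D3(BJ)/def2-SVP in the gas phase. With the second functional you find a reaction energy that comes to -54.9 kcal/mol between the separate, relaxed molecules of the two sides, in electronic energy at ωB97X-D/def2-SVP//B3LYP-D3(BJ)/def2-SVP in the gas phase. Its triple-zeta partner shows a reaction energy that comes to -51.9 kcal/mol between the separate, relaxed molecules of the two sides, in electronic energy at ωB97X-D/def2-TZVP//B3LYP-D3(BJ)/def2-SVP in the gas phase. The third functional brings a reaction energy that comes to -50.5 kcal/mol between the separate, relaxed molecules of the two sides, in electronic energy at ωB97M-V/def2-TZVP//B3LYP-D3(BJ)/def2-SVP in the gas phase.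

Now back to the barrier, and lay each level beside the geometry's own, once more in the same order. What happens with the other basis set? Here, from B3LYP-D3(BJ)/def2-SVP to B3LYP-D3(BJ)/6-31G(d)//B3LYP-D3(BJ)/def2-SVP the barrier, counted from the separated molecules, falls by 2.0 kcal/mol; both barriers are in electronic energy in the gas phase. And with the second functional? On the basis set of the geometry, from B3LYP-D3(BJ)/def2-SVP to ωB97X-D/def2-SVP//B3LYP-D3(BJ)/def2-SVP the barrier, counted from the separated molecules, rises by 9.6 kcal/mol; both barriers are in electronic energy in the gas phase. On the triple-zeta basis set, from B3LYP-D3(BJ)/def2-SVP to ωB97X-D/def2-TZVP//B3LYP-D3(BJ)/def2-SVP the barrier, counted from the separated molecules, rises by 10.7 kcal/mol; both barriers are in electronic energy in the gas phase. That leaves the third functional, and for it, from B3LYP-D3(BJ)/def2-SVP to ωB97M-V/def2-TZVP//B3LYP-D3(BJ)/def2-SVP the barrier, counted from the separated molecules, rises by 10.9 kcal/mol; both barriers are in electronic energy in the gas phase.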